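What could the forecaster see, and what not? It saw two drawn molecules, the product, and the bonds that change; it saw no energy, no length and no bond order. To name the molecules: partner A is `C[CH:4](N)N`, which bears H4 and C4, and partner B is `C[C:1](=[O:8])O`, which bears C1 and O8. In the drawn structures C4 carries a methyl group, two amino groups and H4, while C1 carries a methyl group, a hydroxyl group and the doubly bonded O8. In the product, `C[C:4](N)(N)[C:1](C)(O)[OH:8]`, the new bond C4-C1 forms, H4-O8 forms, and C4-H4 breaks. The reacting atoms C4, H4, O8 and C1 close a ring of four atoms at the transition state.

The forecaster reasoned that three bonding changes would have to happen in one motion through this small ring. It reasoned that the geometry would be unfavourable and that the barrier should be very high. The forecaster thought that the two amino groups would support positive charge growing on C4 as H4 leaves, and that this should help a little. The forecaster argued that the hydroxyl group on C1 would make that carbon a poorer target for the attack. It expected a reaction close to thermoneutral or mildly uphill, and it concluded that the transition state should be central. For the geometry, the forecaster pictured a long forming C4-C1 contact, and it expected a stretched C4-H4 bond with H4 roughly midway between C4 and O8.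

What has to be known before anything else? The geometry of the saddle point. The optimised structure has a C4-C1 distance of 2.12 Å at the transition state, against a C4-C1 distance of 1.57 Å at the product end of the path. On this contact, the blind forecast of 2.10 Å for C4-C1 at the transition state is 0.02 Å shorter than the calculated value and counts as a hit. How far has the hydrogen moved away from its carbon? The bond starts from a C4-H4 distance of 1.11 Å at the reactant end of the path and reaches a C4-H4 distance of 1.48 Å at the transition state. The forecast of 1.35 Å for C4-H4 is 0.13 Å shorter than the calculated value and counts as a hit. On the oxygen side the calculation finds an H4-O8 distance of 1.25 Å.

Lengths alone do not say how much bonding is left, and for that a measure must be agreed: the bond orders are of Wiberg's kind, in the IAO basis and the charges are IAO charges, at B3LYP-D3(BJ)/def2-SVP. By this measure C4-H4 stands at 75% of its change in bond order at the transition state, while C4-C1 stands at 39% of its change in bond order and H4-O8 stands at 38% of its change in bond order. What does the average say? In the calculation, the three forming and breaking bonds have made 51% of their change in bond order on average. Where that puts the saddle point on the path: the blind forecast that the transition state would be central holds: this is a central transition state.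

Which atoms move in the mode that crosses the saddle? The frequency analysis shows a single imaginary frequency of 2078i cm-1; in it C4-H4 makes up 56% of the stretching of the three forming and breaking bonds in the imaginary mode and H4-O8 makes up 43% of the stretching of the three forming and breaking bonds in the imaginary mode.

Does charge pass between the molecules? Here partner A has given up 0.28 e of charge at the transition state. The hydrogen carries 0.09 e on H4 at the reactant end of the path and 0.35 e on H4 at the transition state.

How high is the climb, then? A convention comes before the energies: the level is M06-2X/def2-TZVP//B3LYP-D3(BJ)/def2-SVP in the gas phase and the energies are given in electronic energy, unless something else is named; a barrier is counted from the complex of the two partners. What does it cost to bend each molecule into its shape at the saddle point? On that question, the electronic distortion energy of partner A at B3LYP-D3(BJ)/def2-SVP in the gas phase, 44.0 kcal/mol, is larger than that of partner B, 25.7 kcal/mol. Between the two there is an electronic interaction energy of 5.0 kcal/mol between the two distorted partners at the transition state at B3LYP-D3(BJ)/def2-SVP in the gas phase. The ends of the path are separated by a reaction energy of 0.3 kcal/mol in electronic energy between the minima at the two ends of the path at M06-2X/def2-TZVP//B3LYP-D3(BJ)/def2-SVP in the gas phase. Counted from the free molecules, the computed climb is a barrier of 74.6 kcal/mol in electronic energy above the separated molecules at B3LYP-D3(BJ)/def2-SVP in the gas phase. The remaining figure is a barrier of 81.4 kcal/mol in electronic energy above the complex of the two partners at M06-2X/def2-TZVP//B3LYP-D3(BJ)/def2-SVP in the gas phase. Regarding that height, the blind forecast of 55.0 kcal/mol for the barrier in electronic energy above the complex of the two partners at M06-2X/def2-TZVP//B3LYP-D3(BJ)/def2-SVP in the gas phase lies 26.4 kcal/mol under the calculated value.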